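`C[C:2](=O)[N:4](C)N[C:1](N)=[O:8]`

Four atoms, C1, O8, C2 and N4, make up the ring of reacting atoms at the saddle point of this rearrangement. The reactant `C[C:2](=O)[N:4](C)N[C:1](N)=[O:8]` carries an acetyl group on N4 through C2, and a urea-type carbonyl C1 with its oxygen O8 two atoms away, the unlabelled nitrogen standing between N4 and C1. In the product `C[C:2](=O)[O:8][C:1]1(N)N[N:4]1C` the acetyl group sits on O8 as an ester. C1 has become a member of a three-membered ring with both nitrogen atoms. Read off the drawn structures, N4-C1 forms, C2-O8 forms, N4-C2 breaks, and C1-O8 drops to a single bond, all in the same step.

The case is of interest to a review for one narrow point. The saddle point and the minima on both sides were optimised once, and every further level is a single point on those structures. How high is the barrier of this acyl shift, and by how much does the number differ between the levels applied to it? The convention comes in at this point: the level is B3LYP-D3(BJ)/def2-SVP in the gas phase and the energies are given in electronic energy, unless something else is named; a barrier is counted from the minimum at the reactant end of the path.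

The shifts are taken in the order of the levels. For the first of the two other levels, in electronic energy in the gas phase, the change from B3LYP-D3(BJ)/def2-SVP to M06-2X/def2-TZVP//B3LYP-D3(BJ)/def2-SVP lowers the barrier, counted from the minimum at the reactant end of the path, by 3.7 kcal/mol. For the second, in electronic energy in the gas phase, the change from B3LYP-D3(BJ)/def2-SVP to ωB97M-V/def2-TZVP//B3LYP-D3(BJ)/def2-SVP lowers the barrier, counted from the minimum at the reactant end of the path, by 4.2 kcal/mol. These two statements concern this saddle point alone, and nothing in them ranks the levels.

What are the barriers themselves? In the same order of levels, keeping the structures of the saddle point and of the minima on both sides as B3LYP-D3(BJ)/def2-SVP gave them, the barrier in electronic energy above the minimum at the reactant end of the path in the gas phase is 70.6 kcal/mol at B3LYP-D3(BJ)/def2-SVP, 66.9 kcal/mol at M06-2X/def2-TZVP and 66.3 kcal/mol at ωB97M-V/def2-TZVP.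

The remaining question is where the product minimum lies relative to the reactant minimum. The geometry's own level yields a reaction energy of 46.2 kcal/mol in electronic energy between the minima at the two ends of the path at B3LYP-D3(BJ)/def2-SVP in the gas phase. The next level returns a reaction energy of 39.9 kcal/mol in electronic energy between the minima at the two ends of the path at M06-2X/def2-TZVP//B3LYP-D3(BJ)/def2-SVP in the gas phase. The third level completes the series with a reaction energy of 40.9 kcal/mol in electronic energy between the minima at the two ends of the path at ωB97M-V/def2-TZVP//B3LYP-D3(BJ)/def2-SVP in the gas phase.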